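`C/[N:2]=[N+:9](\C)[N-:4]C(=O)C(F)(F)F.CO/[CH:6]=[CH:3]/C>>CO[C@H:6]1[N:4](C(=O)C(F)(F)F)[N:9](C)[N:2](C)[C@@H:3]1C`

`C/[N:2]=[N+:9](\C)[N-:4]C(=O)C(F)(F)F.C/[CH:3]=[CH:6]/CC#N>>C[N:2]1[N:9](C)[N:4](C(=O)C(F)(F)F)[C@H:6](CC#N)[C@H:3]1C`

The pair shown is made of two reactions of a single class: from left to right as drawn, a 1,3-dipolar cycloaddition of an azimine to an alkene each time.

Same in both: the azimine `C/[N:2]=[N+:9](\C)[N-:4]C(=O)C(F)(F)F` stands on the left-hand side, with its chain N2, N9, N4. N2 and N9 each carry a methyl, N4 carries the trifluoroacetyl group, N2-N9 is drawn as a double bond, N9 has the formal positive charge and N4 the formal negative charge. Its partner on the left is an alkene with a double bond C3-C6 and a methyl on C3: `C/[CH:3]=[CH:6]/OC` in the methoxy member, `C/[CH:3]=[CH:6]/CC#N` in the cyanomethyl member. The right-hand side is one molecule, `CO[C@@H:6]1[C@@H:3](C)[N:2](C)[N:9](C)[N:4]1C(=O)C(F)(F)F` in the methoxy member and `C[C@@H:3]1[C@@H:6](CC#N)[N:4](C(=O)C(F)(F)F)[N:9](C)[N:2]1C` in the cyanomethyl member. Each has a ring of five atoms, N2, N9, N4, C6, C3, and no formal charges. Two bonds form: N2-C3 and N4-C6. N2-N9 drops to a single bond, and C3-C6 drops to a single bond. No atom pair that is bonded on the left-hand side comes apart.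

The changed group sits on C6, an atom whose bonds change, on both sides. In the methoxy member, the oxygen of the methoxy group is bonded directly to C6. In the cyanomethyl member, a methylene carbon is bonded directly to C6, and the cyano group hangs on that methylene. On the right-hand side, C6 is the ring carbon between N4 and C3, still carrying the group.

For both members the reaction energy is taken between the separate, relaxed molecules of the two sides, right-hand side less left-hand side; neither the kind of energy nor the level changes: each number is an electronic reaction energy at B3LYP-D3(BJ)/def2-SVP; the structures of reactants and products were optimised once, in the gas phase, and both media use them; lower means further towards the negative; at 1.0 kcal/mol or less apart, two reaction energies are too close to call.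

For the reaction energy in the gas phase the calculation returns -45.0 kcal/mol for the methoxy member and -49.3 kcal/mol for the cyanomethyl member; the difference comes to 4.3 kcal/mol, and the lower value belongs to the cyanomethyl member.

Taken in a conductor-like polarizable continuum model of toluene, the reaction energy is -40.8 kcal/mol in the methoxy member's case and -45.1 kcal/mol in the cyanomethyl member's; the two differ by 4.3 kcal/mol, with the cyanomethyl member the lower.

Run the cyanomethyl member's reaction forwards and the methoxy member's backwards, on paper: the energy of that exchange is the cyanomethyl member's reaction energy less the methoxy member's.

Between the gas phase and the conductor-like model of toluene the shifts in reaction energy are +4.2 kcal/mol for the methoxy member, +4.2 kcal/mol for the cyanomethyl member: the difference stays at -4.3 kcal/mol, the same to the tenth.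

From 214 reactions of this class 289 pairs were formed and counted: a pair's difference changes by a median of 0.5 kcal/mol, against 3.3 kcal/mol for a reaction energy alone, both as sizes; in eight pairs out of ten the change is 0.9 kcal/mol or less; for the 224 pairs that can be ranked in the gas phase, the ranking in the conductor-like model of toluene is the same in 207, reversed in none and too close to call in 17; this pair was itself counted.

In the case of one more pair from this class, the difference in the gas phase serves as the estimate in the conductor-like model of toluene, to within 0.9 kcal/mol eight times out of ten; of the 224 ranked pairs the ranking survives in 207; the 0.5 kcal/mol of a difference compares with 3.3 kcal/mol for a reaction energy on its own: at least double; the counts compare one setting with the other and give no verdict on the continuum model.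

The rule holds exactly here: the difference is the same to the tenth at both settings; and the cyanomethyl member keeps the lower reaction energy from the gas phase to the conductor-like model of toluene.

How often such an estimate holds was counted on some computed cases of the class; for further cases it may hold less often.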